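`CO[c:3]1[cH:1][cH:4]o[cH:5]1.C1CC1[CH:9]=[O:8]`

Bonds to make: C4-C9 forms and C5-O8 forms, and those are the two new bonds. No bond breaks outright. In the same step C1-C3 rises to a double bond, C4-C1 drops to a single bond, C3-C5 drops to a single bond, and C9-O8 drops to a single bond.

Now the partners. `CO[c:3]1[cH:1][cH:4]o[cH:5]1` is a furan with a methoxy group on C3, labelled `CO[c:3]1[cH:1][cH:4]o[cH:5]1`. Going round its ring: the unlabelled ring oxygen, C4, C1, C3, C5, and back to the oxygen. C4 and C5 are the two carbons joined to the ring oxygen. C4, C1 and C5 each carry one hydrogen. The methoxy group stands on C3, directly next to C5 and two bonds away from C4.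

The other partner is cyclopropanecarbaldehyde, `O=CC1CC1`, labelled `C1CC1[CH:9]=[O:8]`. C9 is the carbonyl carbon and O8 the carbonyl oxygen. C9 carries one hydrogen and the cyclopropyl group, a ring of three carbons.

Note the orientation: the aldehyde carbon goes to the furan carbon that has no bond to C3, and the aldehyde oxygen goes to the one that does. At the transition state the reacting atoms C4, C1, C3, C5, O8 and C9 form a ring of six atoms, and the approach is endo.

The product is `COC1=C[C@H]2O[C@@H]1O[C@H]2C1CC1`, labelled `CO[C:3]1=[CH:1][C@H:4]2O[C@@H:5]1[O:8][C@H:9]2C1CC1`, a bicycle of seven ring atoms. C4 and C5 are its bridgeheads, linked by three bridges: the ring oxygen alone, then C1 and C3, then C9 and O8. The methoxy group stays on C3, now an alkene carbon. C5 carries the ring oxygen, O8 and one hydrogen, so it is an acetal carbon. The cyclopropyl group stays on C9, which is bonded to C4 and O8.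

33 reactions that we have computed ourselves make up a card of this reaction's class: each, as drawn, a hetero-Diels-Alder reaction of a diene with a heterodienophile, each with a path that joins its two ends; all of them are computed here along the path that takes the endo approach, and pair a furan with an aliphatic aldehyde. At ωB97M-V/def2-TZVP//B3LYP-D3(BJ)/def2-SVP in the gas phase, all energies are electronic; a barrier counts from the separated molecules. Eight of ten barriers of the card lie between 14.3 kcal/mol and 28.6 kcal/mol; the median is 26.1 kcal/mol. The card's test on itself: each member is left out in turn and given the median of the others; the mean absolute error is 4.6 kcal/mol, and 42% of the estimates lie within two kcal/mol. For this reaction the estimate, the median of the other members, is 26.1 kcal/mol. Computed for this reaction itself, the barrier is 27.8 kcal/mol. This barrier lies inside the span in which eight of ten of the card's barriers lie. The estimate is 1.7 kcal/mol too low; this miss is smaller than the card's mean error, 4.6 kcal/mol. At the saddle point, for C4-C9 the card's middle eight tenths run from 1.83 Å to 1.95 Å, the card's estimate is 1.88 Å, the calculated length 1.86 Å; for C5-O8 the card's middle eight tenths run from 1.90 Å to 2.07 Å, the card's estimate is 1.97 Å, the calculated length 2.01 Å. The saddle point is central, judged by how far the bond changes have come.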